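A: We start at the reactant end of the path, with `CC(=O)c1ccc(-c2nsc(=O)o2)s1`, where every bond is still as drawn. The whole step, with labels on the reacting atoms, is `CC(=O)c1ccc(-[c:4]2[n:1][s:9][c:7](=O)[o:5]2)s1>>CC(=O)c1ccc([C:4]#[N+:1][S-:9])s1.O=[C:7]=[O:5]`.

B: What does the reactant hold?

A: Two five-membered rings joined by a single bond. One carries an acetyl group and has sulfur as its ring heteroatom. The other is the reacting ring, and it runs C4, N1, S9, C7, O5 and back to C4. C7 also bears a carbonyl oxygen outside the ring.

B: What do you call the step?

A: As drawn, from left to right, this step is a loss of carbon dioxide from a 1,3,4-oxathiazol-2-one to a nitrile sulfide.

B: Then which bonds must go?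

A: Two bonds break, C4-O5 and S9-C7. That cuts the ring in two places. One fragment is carbon dioxide, with C7, O5 and the carbonyl oxygen. The other keeps C4, N1 and S9 on the acetyl-bearing ring.

B: And what is drawn between the atoms that stay bonded?

A: C4 and N1 are joined by a triple bond on the product side, with a formal positive charge on N1 and a formal negative charge on S9. C7 and O5 are joined by a double bond there.

B: Which conventions do we use for bonds and energies?

A: In what follows, the bond orders are of Wiberg's kind, in the IAO basis. As for the numbers, unless something else is named, an energy here is an electronic energy at B3LYP-D3(BJ)/def2-SVP in the gas phase, and a barrier is counted from the minimum at the reactant end of the path.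

B: Take C4-O5 and S9-C7. Where do they stand near the start of the stretch in which they change?

A: For these two bonds, 1% of the way along the stretch of the path in which the bonds change the electronic energy at B3LYP-D3(BJ)/def2-SVP in the gas phase lies 5.8 kcal/mol above the minimum at the reactant end of the path; C4-O5 measures 1.43 Å (bond order 0.97), S9-C7 measures 1.85 Å (0.97).

B: Where does the transition state lie?

A: In the calculation, 50% of the stretch of the path in which the bonds change lies before the transition state.

B: Is it early or late by the bond orders?

A: At the transition state the two breaking bonds stand, on average, at 62% of their change in bond order; under 40% counts as early and over 60% as late, so it is late; the per cent of the stretch measures something else, the place on the way.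

B: How high is it?

A: The calculation gives a 34.5 kcal/mol barrier above the minimum at the reactant end of the path, in electronic energy at B3LYP-D3(BJ)/def2-SVP in the gas phase. Next to it stands a 43.3 kcal/mol barrier above the minimum at the reactant end of the path, in electronic energy at ωB97M-V/def2-TZVP//B3LYP-D3(BJ)/def2-SVP in the gas phase. The path runs in one stage.

B: What do C4-O5 and S9-C7 show beyond the transition state?

A: For the same two bonds, 77% of the way along the stretch of the path in which the bonds change the electronic energy at B3LYP-D3(BJ)/def2-SVP in the gas phase lies 27.8 kcal/mol above the minimum at the reactant end of the path; C4-O5 measures 2.28 Å (bond order 0.07), S9-C7 measures 2.49 Å (0.23). At 77% of that stretch the path is not yet at its end: the energy there lies 20.2 kcal/mol above the minimum at the product end of the path. The calculation finds a reaction energy between the minima at the two ends of the path, in electronic energy at B3LYP-D3(BJ)/def2-SVP in the gas phase that comes to 7.6 kcal/mol. B3LYP-D3(BJ)/def2-SVP puts this step's reaction energy too low: on the same geometries ωB97M-V/def2-TZVP gives +18.3 kcal/mol.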